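Look at the two molecules before anything else. One partner is `[O:6]=[CH:4]O`: its carbon C4 carries a hydrogen, a hydroxyl group and the doubly bonded oxygen O6. The other is `[OH:9][N:3]1[CH2:1][NH:7]1`, a three-membered ring made of C1, N3 and N7. C1 is a methylene carbon, N7 carries a hydrogen, and N3 carries a hydroxyl group whose oxygen is O9 and whose hydrogen is H9. The product is the open chain `O=NNCC(O)O`.

Which bonds must change? You can read that off the drawings. C4-C1 forms and O6-H9 forms. C1-N3 breaks and O9-H9 breaks. C4-O6 drops to a single bond, and N3-O9 rises to a double bond. Six of the named atoms, C1, N3, O9, H9, O6 and C4, close a ring at the saddle point, while N7 stays outside it.

What would you say with the structures alone? A forecaster tried exactly that. The forecaster reasoned that the ring bond from the methylene carbon to the hydroxyl-bearing nitrogen would be the weak one and should stretch first. It reasoned that O6 would pull the hydrogen off O9 only once C1 had come close to C4, so the carbon-carbon bond and the hydrogen shift should be completed afterwards. The forecaster concluded that the path would run in two stages. The forecaster thought that the formyl carbon would be a poor electrophile, and that the attacking carbon would have to be made by partly breaking a bond, so it expected a costly climb. The forecaster judged that the saddle point should sit midway, since the new bonds would be only partly made there.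

Now walk the path with me. Two conventions come before the numbers: energies are given in electronic energy at B3LYP-D3(BJ)/def2-SVP in the gas phase, unless something else is named, and a barrier is counted from the complex of the two partners. Also, the charges are IAO charges and the bond orders are of Wiberg's kind, in the IAO basis.

Where do the atoms stand on the way up? Keep your eye on the ring bond and on the hydrogen H9: at 24% of the stretch of the path in which the bonds change the electronic energy at B3LYP-D3(BJ)/def2-SVP in the gas phase is 33.4 kcal/mol above the complex of the two partners, with C4-C1 at 2.37 Å (bond order 0.09), O6-H9 at 1.51 Å (0.16), C1-N3 at 1.70 Å (0.82), O9-H9 at 0.99 Å (0.70).

How high is the top? The calculation finds a barrier of 48.4 kcal/mol in electronic energy above the complex of the two partners at B3LYP-D3(BJ)/def2-SVP in the gas phase. On the same geometry a second level gives a barrier of 55.5 kcal/mol in electronic energy above the complex of the two partners at ωB97M-V/def2-TZVP//B3LYP-D3(BJ)/def2-SVP in the gas phase. As for the height, the blind forecast of 30.0 kcal/mol for the barrier in electronic energy above the complex of the two partners at B3LYP-D3(BJ)/def2-SVP in the gas phase lies 18.4 kcal/mol under the calculated value.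

And where on the path does the top lie? In the calculation, the transition state comes at 44% of the stretch of the path in which the bonds change. The blind forecast that the transition state would be central holds: judged by how far the bond changes have come, the transition state is central.

What about the hydrogen and the carbon-carbon bond at that place? There, at the transition state, O6-H9 is further along than C4-C1, and at the transition state, O6-H9 and O9-H9 are about equally far along.

Next, ask about the ring bond and the new carbon-carbon bond. For these two, C1-N3 reaches half of its change at 44% of the stretch of the path in which the bonds change, and C4-C1 reaches half of its change at 52% of that stretch. Turning to the sequence: the blind forecast that C1-N3 would change before C4-C1 along the path has the numbers leaning its way: they put C1-N3 ahead, though not by enough on every measure for a firm call.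

Does the path pause anywhere between its ends? On the profile as a whole, the forecast that the path would run in two stages does not hold: along the path the bonds change in one stage.

Finally go to the product end and check all four bonds once again, the opened ring included: at 99% of the stretch of the path in which the bonds change the electronic energy at B3LYP-D3(BJ)/def2-SVP in the gas phase is 16.0 kcal/mol above the complex of the two partners, with C4-C1 at 1.70 Å (bond order 0.89), O6-H9 at 0.97 Å (0.82), C1-N3 at 2.16 Å (0.05), O9-H9 at 1.93 Å (0.04).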